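The reactant `[H]/N=[CH:1]/[O:2][C:3](N)=[C:4](C)C` carries its reacting atoms in a short chain. C1 is the carbon of an imine group, bonded to one hydrogen, to the imine nitrogen and to O2. O2 bridges C1 and C3. C3 bears an amino group and is drawn with a double bond to C4, and C4 holds two methyl groups. In the product `[H]/N=[CH:1]/[C:4](C)(C)[C:3](N)=[O:2]` the imine carbon sits on C4, which now has four carbon neighbours, and C3 is the carbon of an amide group.

Setting the two drawings side by side gives the list of changes. C4-C1 forms. C1-O2 breaks. C3-O2 rises to a double bond, and C3-C4 drops to a single bond. The four atoms C1, O2, C3 and C4 make up the ring of the transition state, so the imine carbon is handed from one terminus of a three-atom unit to the other.

What would one expect from the structures alone? The forecaster reasoned that a shift through a ring of four atoms has no comfortable orbital match and that the barrier should therefore be high. It thought that the amino group on C3 would push electron density toward C4 and that the imine on C1 could lend some relief, so that the barrier should be somewhat reduced. The forecaster argued that the favourable product should help as well. The forecaster held that the two methyl groups on C4 would make the approach of C1 difficult, so that the new bond should stay long at the saddle point. It expected the bond to oxygen to be considerably stretched there. The forecaster concluded that the breaking bond should have come further in bond order than the forming one.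

The geometry comes first. The calculation gives 2.02 Å for C4-C1 and 1.64 Å for C1-O2 at the transition state. On the forming bond, the forecast of 2.25 Å for C4-C1 came out 0.23 Å too long. On the breaking bond, the forecast of 2.00 Å for C1-O2 came out 0.36 Å too long.

Lengths of different kinds of bond are awkward to set against each other, and bond orders offer a common scale; here charges are IAO charges and bond orders are Wiberg bond orders in the IAO basis, at B3LYP-D3(BJ)/def2-SVP on the data set's geometries. The calculation gives a bond order of 0.45 for C4-C1 at the transition state and a bond order of 0.60 for C1-O2. On how far each has come: C4-C1 has made 45% of its change in bond order, and C1-O2 has made 43% of its change in bond order. The blind forecast that C1-O2 would be further along than C4-C1 at the transition state stays open: the calculation does not settle it. The other two ring bonds show a bond order of 1.29 for C3-O2 at the transition state and a bond order of 1.17 for C3-C4. Where does charge sit in the ring? The calculation finds C1 with a charge of 0.18 e, O2 with a charge of -0.38 e and C4 with a charge of -0.14 e. As for the position of the saddle point between the two sides, the two forming and breaking bonds have made 44% of their change in bond order on average, and the transition state is central.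

The energies remain, and their convention has to be stated: barriers are counted from the reactant as the data set optimised it on its own; unless something else is named they are given in electronic energy, in the gas phase, at B3LYP-D3/TZVP. The energies are the RGD1 data set's own, at B3LYP-D3/TZVP; the set assigned the saddle point to this reaction with a trained classifier and reports no path followed from it at a DFT level; bond orders and charges are ours, at B3LYP-D3(BJ)/def2-SVP on the data set's geometries. For the forward direction the calculation gives a barrier of 43.8 kcal/mol in electronic energy at B3LYP-D3/TZVP in the gas phase (above the reactant as the data set optimised it on its own). On that height, the blind forecast of 39.0 kcal/mol for the barrier in electronic energy at B3LYP-D3/TZVP in the gas phase (above the reactant as the data set optimised it on its own) came out 4.8 kcal/mol too low. Comparing the two sides, the calculation gives a reaction energy of -23.7 kcal/mol in electronic energy at B3LYP-D3/TZVP in the gas phase (between the molecules of the two sides, each as the data set optimised it on its own). For the way back it gives a reverse barrier of 67.5 kcal/mol in electronic energy at B3LYP-D3/TZVP in the gas phase (above the product as the data set optimised it on its own).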